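`FC(F)(F)/[CH:3]=[CH:6]/[CH:2]=[CH2:4].Fc1cccc(C[CH:9]=[O:7])c1`

Let us begin with the ring of six atoms in which the bonds change: C3, C6, C2 and C4 of the diene, C9 and O7 of the aldehyde. We write the step out on the board as `FC(F)(F)/[CH:3]=[CH:6]/[CH:2]=[CH2:4].Fc1cccc(C[CH:9]=[O:7])c1>>Fc1cccc(C[C@@H:9]2[CH2:4][CH:2]=[CH:6][C@@H:3](C(F)(F)F)[O:7]2)c1`. The step drawn here, read from left to right, is a hetero-Diels-Alder reaction of a diene with a heterodienophile. The transition state on this path is exo.

Now we trace the drawing. C4-C9 forms and C3-O7 forms, so a ring closes in the product. C9-O7 drops to a single bond. C4-C2 drops to a single bond. C6-C3 drops to a single bond. C2-C6 rises to a double bond. The trifluoromethyl group stays on C3, and the fluorinated benzyl group stays on C9.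

Two things are open. How high is the barrier of this one saddle point? And once we have a number, from which zero and with which method does it come?

Unless the sentence names something else, read every energy as electronic energy at ωB97M-V/def2-TZVP on geometries from B3LYP-D3(BJ)/def2-SVP in the gas phase and every barrier as measured from the separated molecules. For this saddle point the calculation finds a barrier that comes to 25.7 kcal/mol above the separated molecules, in electronic energy at ωB97M-V/def2-TZVP//B3LYP-D3(BJ)/def2-SVP in the gas phase.

Where else can the count begin? The two partners also meet in a complex, the minimum at the reactant end of the path, and that minimum is a starting point of its own. From there the same saddle point carries a barrier that comes to 30.0 kcal/mol above the complex of the two partners, in electronic energy at ωB97M-V/def2-TZVP//B3LYP-D3(BJ)/def2-SVP in the gas phase. How far apart do the two zeros lie with the method that made the geometries? Counted from the complex of the two partners the barrier in electronic energy at B3LYP-D3(BJ)/def2-SVP in the gas phase is 6.3 kcal/mol higher than counted from the separated molecules. The depth of the complex is no sharp number here: in a double-zeta basis close partners borrow each other's basis functions, and that lowers both the complex and the transition state by a few kcal/mol against the separated molecules.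

Now we turn to the method. We keep every geometry as it is and price the same structures again. What does each method give? Side by side, the barrier in electronic energy above the separated molecules in the gas phase, always with the saddle point and the minima on both sides as optimised at B3LYP-D3(BJ)/def2-SVP, comes to 18.9 kcal/mol at B3LYP-D3(BJ)/def2-SVP, 18.1 kcal/mol at B3LYP-D3(BJ)/6-31G(d), 21.7 kcal/mol at PBE0-D3(BJ)/def2-TZVP, 27.6 kcal/mol at ωB97X-D/def2-TZVP and 25.7 kcal/mol at ωB97M-V/def2-TZVP.

We take the shifts one at a time. With B3LYP-D3(BJ)/def2-SVP as the reference, B3LYP-D3(BJ)/6-31G(d)//B3LYP-D3(BJ)/def2-SVP moves the barrier, counted from the separated molecules, by no more than 0.8 kcal/mol, in electronic energy in the gas phase: the two values count as about the same. Next, with B3LYP-D3(BJ)/def2-SVP as the reference, PBE0-D3(BJ)/def2-TZVP//B3LYP-D3(BJ)/def2-SVP gives a barrier, counted from the separated molecules, that is 2.8 kcal/mol higher, in electronic energy in the gas phase. Then, with B3LYP-D3(BJ)/def2-SVP as the reference, ωB97X-D/def2-TZVP//B3LYP-D3(BJ)/def2-SVP gives a barrier, counted from the separated molecules, that is 8.7 kcal/mol higher, in electronic energy in the gas phase.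

Where does the step lead, once the ring is closed? The step shows a reaction energy that comes to -23.1 kcal/mol between the minima at the two ends of the path, in electronic energy at B3LYP-D3(BJ)/def2-SVP in the gas phase. The path ends with a reaction energy that comes to -24.9 kcal/mol between the minima at the two ends of the path, in electronic energy at ωB97M-V/def2-TZVP//B3LYP-D3(BJ)/def2-SVP in the gas phase.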